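Start with what is drawn in `C/[C:7](=[NH+:2]/[C-:3](C)C)[C@H:5](C)[NH2:9]`. C3 is a carbon with a formal negative charge and two methyl groups, and it is bonded to N2, which has a formal positive charge, one hydrogen and a double bond to C7. C7 holds a methyl group and is joined to C5. C5 is a stereocentre with a methyl group, a hydrogen and the amino nitrogen N9.

The product is `C/[C:7]([NH:2][C:3](C)(C)[NH2:9])=[CH:5]/C`. There the amino group sits on C3, next to the two methyl groups, and N2 is a plain neutral amine nitrogen between C3 and C7. So the amino group moves along the chain: C3-N9 forms and N9-C5 breaks. The double bond shifts as well, and C7-C5 rises to a double bond. The formal charges of the starting material are gone in the product.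

Reading an energy for this step calls for a convention: barriers are counted from the minimum at the reactant end of the path; unless something else is named they are given in electronic energy, in the gas phase, at B3LYP-D3(BJ)/def2-SVP. The saddle point and the minima on both sides were optimised at B3LYP-D3(BJ)/def2-SVP, and every other level named below is a single point on those structures.

How high is the climb for this amino shift, and how does the number depend on the level chosen? For the geometry's own level the computed result is a barrier in electronic energy above the minimum at the reactant end of the path at B3LYP-D3(BJ)/def2-SVP in the gas phase that comes to 36.5 kcal/mol, and the step comes with a reaction energy of -32.7 kcal/mol in electronic energy between the minima at the two ends of the path at B3LYP-D3(BJ)/def2-SVP in the gas phase.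

What does the dispersion term contribute? Leaving it out gives a barrier in electronic energy above the minimum at the reactant end of the path at B3LYP/def2-SVP//B3LYP-D3(BJ)/def2-SVP in the gas phase that comes to 38.7 kcal/mol. Stated as a shift, at B3LYP-D3(BJ)/def2-SVP, in electronic energy, the D3(BJ) dispersion term lowers the barrier, counted from the minimum at the reactant end of the path, by 2.2 kcal/mol.

Next comes the first of the two levels with the triple-zeta basis set. Here the calculation finds a barrier in electronic energy above the minimum at the reactant end of the path at M06-2X/def2-TZVP//B3LYP-D3(BJ)/def2-SVP in the gas phase that comes to 32.3 kcal/mol, beside a reaction energy of -40.4 kcal/mol in electronic energy between the minima at the two ends of the path at M06-2X/def2-TZVP//B3LYP-D3(BJ)/def2-SVP in the gas phase. Against the geometry's own level, in electronic energy in the gas phase, the change from B3LYP-D3(BJ)/def2-SVP to M06-2X/def2-TZVP//B3LYP-D3(BJ)/def2-SVP lowers the barrier, counted from the minimum at the reactant end of the path, by 4.2 kcal/mol.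

The remaining level yields a barrier in electronic energy above the minimum at the reactant end of the path at ωB97M-V/def2-TZVP//B3LYP-D3(BJ)/def2-SVP in the gas phase that comes to 28.9 kcal/mol, along with a reaction energy of -42.1 kcal/mol in electronic energy between the minima at the two ends of the path at ωB97M-V/def2-TZVP//B3LYP-D3(BJ)/def2-SVP in the gas phase. For this comparison, in electronic energy in the gas phase, the change from B3LYP-D3(BJ)/def2-SVP to ωB97M-V/def2-TZVP//B3LYP-D3(BJ)/def2-SVP lowers the barrier, counted from the minimum at the reactant end of the path, by 7.6 kcal/mol.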